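Let us take this one slowly, and start with the step itself: `C[C:1]1=[CH:4][CH:9]=[CH:7]C1.c1coc([CH:6]=[O:5])n1>>C[C@:1]12C[C@H:7]([CH:9]=[CH:4]1)[O:5][C@H:6]2c1ncco1`.

Look at the atoms that are going to react. On the left you have a five-membered carbon ring in which C1-C4 and C9-C7 are the two double bonds. C1 carries a methyl group, C7 carries a hydrogen, and the ring's methylene group stands between those two atoms. Beside it is an aldehyde. Its carbon, C6, carries a hydrogen and a second five-membered ring, one with an oxygen and a nitrogen in it, and the ring atom bonded to C6 lies between that oxygen and that nitrogen.

What has to change? Two bonds form: C1-C6 and C7-O5. C1-C4 and C9-C7 drop to single bonds, C4-C9 rises to a double bond, and C6-O5 drops to a single bond. Now look at the right-hand side: C1 and C7 are linked three ways, through the methylene group, through C4 and C9, and through C6 and O5.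

As drawn, from left to right, this step is a hetero-Diels-Alder reaction of a diene with a heterodienophile.

Where do the geometries come from? The saddle point and the minima on both sides were optimised at B3LYP-D3(BJ)/def2-SVP, and every other level you meet here is a single point on those geometries. At the saddle point the reacting atoms form a ring of six atoms, and the shape is exo. Two questions are open. How high is the barrier? And how far does that number differ from level to level?

One convention before any number: what follows is electronic energy at B3LYP-D3(BJ)/def2-SVP in the gas phase, with each barrier counted from the separated molecules, wherever nothing else is named.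

Let us take the shifts before the barriers themselves. Which level comes first? Take the one whose basis set alone differs from that of the geometry's own level: in electronic energy in the gas phase, the change from B3LYP-D3(BJ)/def2-SVP to B3LYP-D3(BJ)/6-31G(d)//B3LYP-D3(BJ)/def2-SVP moves the barrier, counted from the separated molecules, by 0.4 kcal/mol: the two values count as about the same. The next level has another functional and another basis set: in electronic energy in the gas phase, the change from B3LYP-D3(BJ)/def2-SVP to PBE0-D3(BJ)/def2-TZVP//B3LYP-D3(BJ)/def2-SVP moves the barrier, counted from the separated molecules, by 0.3 kcal/mol: the two values count as about the same. The remaining level keeps the basis set of the geometry's own level and takes another functional: in electronic energy in the gas phase, the change from B3LYP-D3(BJ)/def2-SVP to ωB97X-D/def2-SVP//B3LYP-D3(BJ)/def2-SVP raises the barrier, counted from the separated molecules, by 2.5 kcal/mol.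

What are the barriers themselves, taken in that same order, with the geometry's own level at the head? With the saddle point and the minima on both sides kept as optimised at B3LYP-D3(BJ)/def2-SVP, the barrier in electronic energy above the separated molecules in the gas phase comes to 14.2 kcal/mol at B3LYP-D3(BJ)/def2-SVP, 13.8 kcal/mol at B3LYP-D3(BJ)/6-31G(d), 14.5 kcal/mol at PBE0-D3(BJ)/def2-TZVP and 16.7 kcal/mol at ωB97X-D/def2-SVP.

And where does the step end, measured from its start? The calculation gives a -9.3 kcal/mol reaction energy between the separate, relaxed molecules of the two sides, in electronic energy at B3LYP-D3(BJ)/def2-SVP in the gas phase. Next in line stands a -9.7 kcal/mol reaction energy between the separate, relaxed molecules of the two sides, in electronic energy at B3LYP-D3(BJ)/6-31G(d)//B3LYP-D3(BJ)/def2-SVP in the gas phase. The level after that brings a -13.1 kcal/mol reaction energy between the separate, relaxed molecules of the two sides, in electronic energy at PBE0-D3(BJ)/def2-TZVP//B3LYP-D3(BJ)/def2-SVP in the gas phase. Last stands a -15.0 kcal/mol reaction energy between the separate, relaxed molecules of the two sides, in electronic energy at ωB97X-D/def2-SVP//B3LYP-D3(BJ)/def2-SVP in the gas phase.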